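`c1[c:7]([c:5](-[c:8]2[c:4]([C:9]#N)cnc(Nc3cccc(CS(C)(=O)=O)c3)[n:3]2)[cH:1]cc1F)[O:6]C`

I begin with what moves: the bond C5-C8, which joins the pyrimidine ring to an aryl ring. That aryl ring holds a fluorine and a methoxy group. The pyrimidine ring holds a cyano group and an amino link to a second aryl ring. Here is the whole molecule: `c1[c:7]([c:5](-[c:8]2[c:4]([C:9]#N)cnc(Nc3cccc(CS(C)(=O)=O)c3)[n:3]2)[cH:1]cc1F)[O:6]C`

What happens here is a rotation about the bond between two aromatic rings, through the flat form. Of the four atoms beside the axis, C4 bears a cyano group, N3 is bare, C7 bears a methoxy group and C1 bears a hydrogen. The geometries and energies stem from OrbMol v2, a neural network potential. In the flat form C7 lines up with N3, and C1 with C4.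

The forecaster looked at the drawing and noted that each ring carried a single demanding group beside the bond, while the other flanking positions asked for little. It judged the flat arrangement named here the better of the pair, because the alternative would press methoxy against cyano. It still saw a price in this form: O6 and N3 would sit well inside their contact distance with lone pairs facing and no hydrogen bond to offset the repulsion, and H1 would crowd the slim cyano group, which could bend slightly away. Overlap between the electron-poor pyrimidine and the electron-rich methoxy-bearing ring, strongest near flatness, seemed to repay part of that cost. It therefore placed the start clearly twisted but short of perpendicular, as some overlap stayed valuable. On the way to flat, it reasoned, bond angles could open outward and the methoxy methyl could stay pointing away from the bond, which softened the strain. It settled on a moderate barrier, larger than for an unsubstituted aryl pyridine.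

Now I open the calculation. At the outset the twist about C5-C8 is about 55°, at the top 0°, at the finish about 55°. On the twist at the start the forecaster offered 50°, which is about 5° too narrow. At the top the torsion angle C7-C5-C8-C4 comes to 180°. I check the frame next. C5-C8 goes from 1.48 Å through 1.49 Å at the top to 1.48 Å. The angle C1-C5-C8 is 120° at all three points. Then I read the contacts. Where C7 passes N3, the nearest approach is O6···N3 at 2.57 Å. Where C1 passes C4, the nearest approach is H1···C9 at 2.12 Å.

Now the energy. Barriers start from the first minimum, as gas-phase electronic energy. The path crosses a saddle point 6.6 kcal/mol above the start. The barrier is that of a single starting conformer. The guess of 4.5 kcal/mol for the barrier turned out 2.1 kcal/mol too low. The potential approximates ωB97M-V/def2-TZVPD. I compare the ends. The end lies at 0.1 kcal/mol against the start, which counts as level. The passage with C7 facing C4 was not computed.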